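For the reaction `C1CCN(C(/[CH:2]=[CH:5]/c2c3c([nH]c2)ccc(F)c3)=O)S(C=1)(=O)=O.[cH:3]1[cH:4]o[cH:1][cH:7]1>>c1c2c([nH]cc2[C@H:5]2[C@H:2](C(N3CCC=CS3(=O)=O)=O)[C@@H:4]3[CH:3]=[CH:7][C@H:1]2O3)ccc1F`, what is the barrier, and how long are C5-C1 and C2-C4 at the saddle point?

In the substrate, C2 and C5 share the alkene double bond; C2 carries the carbonyl group of the amide and C5 carries the indolyl group. In the furan, C1 and C4 are both bonded to the ring oxygen, and the carbon chain runs from C1 through C7 and C3 to C4. New bonds form at C5-C1 and C2-C4. C2-C5, C1-C7 and C3-C4 each drop to a single bond, while C7-C3 becomes double. In the product the ring oxygen bridges C1 and C4. The reaction is a Diels-Alder reaction.

The forecaster had the structures, the bonds that change, the method and the questions, but no number. The forecaster reasoned that the furan would pay for the step with the stabilisation of its ring. The forecaster expected the acyl group to activate the alkene, but it expected the indolyl group at C5 to push electron density through the alkene into the carbonyl. It reasoned that this push would weaken the electrophilicity of the alkene. From these points the forecaster inferred one figure for the barrier.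

For the geometry, the forecaster reasoned that polarisation by the carbonyl would make C5 the electrophilic end, so that C1 should engage it first. It expected charge to build on the furan ring and on the acyl unit at C2. The forecaster concluded that C5-C1 should be the shorter and more advanced bond at the transition state and that C2-C4 should be the longer one. It guessed a length for each.

The zero is the partners' complex, with gas-phase electronic energy. Behind energies and coordinates stands a neural network potential, OrbMol v2. The potential aims to copy ωB97M-V with def2-TZVPD. Energies and geometries both include a correction from a small network trained on like steps at the potential's target DFT level.

For the substrate and the furan the computation returns a barrier that comes to 25.5 kcal/mol. The blind forecast of 25.0 kcal/mol for the barrier came out 0.5 kcal/mol too low. The same step has an energy of reaction of -4.0 kcal/mol, from one end of the path to the other. Only one starting conformer and arrangement of the partners was followed.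

Next comes the saddle point, and with it the question of how far each bond has changed. Here Wiberg bond orders and charges come from GFN2-xTB. Across the two new bonds the saddle point has a bond order of 0.45 for C5-C1 at the saddle and a bond order of 0.30 for C2-C4. The alkene of the substrate stands at a bond order of 1.35 for C2-C5. Within the furan ring the computed structure has a bond order of 1.27 for C1-C7, a bond order of 1.31 for C3-C4 and a bond order of 1.57 for C7-C3. As for the two partners, the substrate has taken up electron density at the transition state, and the furan has given up electron density at the transition state.

The remaining question concerns the lengths. The product has C5-C1 of length 1.55 Å at the path's end and C2-C4 measuring 1.57 Å at the path's end. The saddle point has C5-C1 at 1.97 Å at the saddle point; the forecast of 2.05 Å for C5-C1 turned out 0.08 Å too long. Its other new bond shows C2-C4 at 2.23 Å at the saddle point. The guess of 2.35 Å for C2-C4 turned out 0.12 Å too long. The carbonyl group on the alkene lies under the diene (endo), and the other approach is not told here.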